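`C[C:5]#[N:9].C=[N:1][C:4](=C)C`

Student: What has to happen for `C[C:5]#[N:9]` to slip between N1 and C4 of `C=[N:1][C:4](=C)C`, and what does that cost?

Tutor: List the bonds. N1-C5 forms, C4-N9 forms, and C4-N1 breaks. The whole change is `C[C:5]#[N:9].C=[N:1][C:4](=C)C>>C=[N:1]/[C:5](C)=[N:9]\[C:4](=C)C`. In the reactants C5 and N9 are the two ends of the nitrile's triple bond, and C5 carries a methyl group. N1 is doubly bonded to a methylene group and singly bonded to C4. C4 in turn carries a methyl group and a methylene group of its own. In the product C5 and N9 stand between N1 and C4, and C5-N9 drops to a double bond. The four reacting atoms, N1, C5, N9 and C4, form a ring of four at the transition state.

That leaves open questions. How close have the new partners come at the saddle point? How stretched is the bond that breaks? Do the three bonds share the change evenly? How high is the barrier?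

The saddle point and the energies are the RGD1 data set's: electronic energies at B3LYP-D3/TZVP in the gas phase, each side as the set optimised it, each molecule on its own. The set assigned the saddle point to this reaction with a trained classifier and reports no path followed from it at a DFT level. Bond orders (Wiberg, IAO basis) and IAO charges are ours, at B3LYP-D3(BJ)/def2-SVP on the set's geometries.

Take the distances at the saddle point. The optimised structure has lengths of 1.46 Å for N1-C5 and 1.87 Å for C4-N9 and 1.65 Å for C4-N1 at the transition state. The two new bonds are unequal in bond order as well: the bond order of C4-N9 at the transition state, 0.50, is smaller than that of N1-C5, 0.94. The bond being given up shows a C4-N1 bond order of 0.69 at the transition state, and the former triple bond shows a C5-N9 bond order of 1.92.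

How far has each bond come, as a share of its own change between reactant and product? On the nitrile carbon's side, N1-C5 has made 86% of its change in bond order. On the nitrile nitrogen's side, C4-N9 has made 46% of its change in bond order. For the bond that breaks, C4-N1 has made 37% of its change in bond order. Setting the new bond at C5 against the other two: at the transition state, C4-N9 is less advanced than N1-C5, and at the transition state, N1-C5 is further along than C4-N1. How even the change is gets a single figure, a synchronicity of 0.74 at the transition state.

Does the saddle point look like the reactants or like the product? Over the set, the three forming and breaking bonds have made 56% of their change in bond order on average at the transition state, and this is a central transition state.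

Now the energies. The calculation finds a barrier of 64.2 kcal/mol above the separate reactants. Comparing the two sides gives a -4.3 kcal/mol reaction energy. For the way back, the computed figure is a 68.5 kcal/mol reverse barrier above the product.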